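Start with the groups on the two molecules. In `C[C:9]#[N+:2][CH2-:6]` a methyl group sits on C9, C9 is triply bonded to N2, and N2 carries C6, a methylene end. As drawn, N2 bears a positive charge and C6 a negative one, and the reacting part of this molecule is the three-atom unit C9, N2, C6. In `C[C:7]([N+](=O)[O-])=[CH2:3]` the double bond runs between C7 and C3. C7 carries a methyl group and a nitro group; C3 carries two hydrogens. The two ends of this alkene are therefore different as drawn: one holds both groups and the other is a plain methylene end. The reaction as drawn is `C[C:9]#[N+:2][CH2-:6].C[C:7]([N+](=O)[O-])=[CH2:3]>>C[C:9]1=[N:2][CH2:6][CH2:3][C@@:7]1(C)[N+](=O)[O-]`. As drawn, from left to right, this step is a 1,3-dipolar cycloaddition of a nitrile ylide to an alkene.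

Two bonds form, both between carbon atoms. C9-C7 joins the methyl-bearing end of the three-atom unit to the alkene carbon that holds the nitro group. C6-C3 joins the two methylene ends. C7-C3 drops to a single bond. Nothing leaves: every atom of both molecules stands in the product, and no hydrogen changes place. The nitro group is drawn the same on both sides.

The product holds a new five-membered ring with N2 as its one nitrogen. C9 keeps its methyl group and has a double bond to N2, which now carries no charge. C7 bears the methyl group, the nitro group and two ring bonds, and it is drawn with one defined configuration.

Counted from the complex of the two partners: electronic energies, gas phase, geometries from B3LYP-D3(BJ)/def2-SVP throughout. The barriers here count from the complex to which the two molecules first bind: at M06-2X/def2-TZVP it lies 6.1 kcal/mol below them, and from them the barrier would read -2.2 kcal/mol, a negative number. The barrier of this step: 3.9 kcal/mol at M06-2X/def2-TZVP; 4.4 kcal/mol at ωB97M-V/def2-TZVP; the move, +0.5 kcal/mol. Of its class 193 steps are computed alike: for them that move has a median of 0.0 kcal/mol, and eight of ten lie between -0.3 kcal/mol and +0.5 kcal/mol: this step lies at the upper edge of that span. A small median move, 0.0 kcal/mol: what counts on a next step of this class computed alike is the allowance, 0.5 kcal/mol around the barrier at M06-2X/def2-TZVP with the median added: it held in eight of ten or more of these steps. On this step itself 3.9 kcal/mol with the median added gives 3.9 kcal/mol, 0.5 kcal/mol from the 4.4 kcal/mol at ωB97M-V/def2-TZVP: within that allowance; with nothing added the two barriers lie 0.5 kcal/mol apart; this step is itself among the 193 steps counted.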